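`FC(F)[N+:8](=[CH2:6])[CH-:9][C:4]1=[C:7]([CH3:5])CCCC1>>FC(F)[N:8]([CH3:6])/[CH:9]=[C:4]1/CCCC[C:7]1=[CH2:5]`

`C[N+:8](=[CH2:6])[CH-:9][C:4]1=[C:7]([CH3:5])CCCC1>>C[N:8]([CH3:6])/[CH:9]=[C:4]1/CCCC[C:7]1=[CH2:5]`

The pair shown is made of two reactions of a single class: each time, from left to right as drawn, a [1,6] shift of hydrogen from a methyl group, cis to the dipole on the far carbon of the vinyl group, to the methylene end of a vinyl azomethine ylide, giving an N-methyl-1-aminodiene.

The one change between the difluoromethyl member and the methyl member is the group on N8: a difluoromethyl group in one, a methyl group in the other. On the left-hand side of each reaction stands a vinyl azomethine ylide. N8 carries the formal plus charge and a double bond to the methylene carbon C6. C9, bonded to N8, carries the formal minus charge and is also bonded to C4 of a six-membered ring. C4 is double-bonded to the ring carbon C7, and C7 bears the methyl carbon C5, which holds H5. On the right-hand side stands an aminodiene with no formal charges. In both members the right-hand side has the new bond H5-C6, and H5-C5 is lost. N8-C6 drops to a single bond, and C7-C4 drops to a single bond. C4-C9 rises to a double bond, and C5-C7 rises to a double bond. The changed group sits on N8 on both sides. N8 is itself an atom whose bonds change, and C6 stands next to it. C5 is further off, with C9, C4 and C7 between it and N8.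

Lower means further towards the negative; at 1.0 kcal/mol or less apart, two reaction energies are too close to call; right-hand side less left-hand side, taken between the reactant and the product, each at its lowest located minimum: that is either member's reaction energy; what is compared throughout is the electronic reaction energy at B3LYP-D3(BJ)/def2-SVP; reactants and products keep their gas-phase structures, and the solvent model is applied to these in a single-point calculation.

The difluoromethyl member's reaction energy in the gas phase amounts to -30.4 kcal/mol, the methyl member's to -21.2 kcal/mol: a difference of 9.2 kcal/mol, and the difluoromethyl member lies lower.

In a conductor-like polarizable continuum model of toluene the difluoromethyl member shows a reaction energy of -30.5 kcal/mol, the methyl member one of -20.8 kcal/mol; the difference comes to 9.7 kcal/mol, and the lower value belongs to the difluoromethyl member.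

The methyl member's reaction energy less the difluoromethyl member's equals the energy of an exchange on paper, in which the methyl member's reaction runs forwards and the difluoromethyl member's backwards.

On going from the gas phase to the conductor-like model of toluene the reaction energy of the difluoromethyl member shifts by -0.1 kcal/mol, the one of the methyl member by +0.4 kcal/mol; the difference was +9.2 kcal/mol and becomes +9.7 kcal/mol: a change of 0.5 kcal/mol.

From 63 reactions of this class 58 pairs were formed and counted: signs aside, the median is 0.4 kcal/mol for a reaction energy's shift and 0.7 kcal/mol for a difference's change, and 1.0 kcal/mol bounds the change in eight pairs out of ten; a lower member is named in the gas phase in 51 pairs; in the conductor-like model of toluene that member stays lower in 51, gives way in none, and the call is too close in none; this pair is one of the pairs counted for the class.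

If a pair is a new one of this class, the difference in the conductor-like model of toluene can be put equal to the one in the gas phase, a rule that is off by 1.0 kcal/mol or less eight times out of ten; the lower member stays the lower in 51 of 51 pairs that can be ranked; here the difference is no steadier than a single reaction energy, whose median shift is 0.4 kcal/mol against 0.7 kcal/mol; what is measured is the change of medium, not the error of the continuum model.

For this pair the rule is off by 0.5 kcal/mol, a miss within the 1.0 kcal/mol that covers eight pairs in ten; and the difluoromethyl member keeps the lower reaction energy from the gas phase to the conductor-like model of toluene.

How often such an estimate holds was counted on some computed cases of the class; for further cases it may hold less often.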